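In `CC[C:5]#[N+:7][N-:2]C.C[C:9]#[CH:4]>>CC[c:5]1[n:7][n:2](C)[c:9](C)[cH:4]1`, an ethyl group sits on C5 and a methyl group on N2, with N7 between them and bearing no group of its own; on the other molecule, a methyl group sits on C9 and a hydrogen on C4. As drawn, from left to right, this step is a 1,3-dipolar cycloaddition of a nitrile imine to an alkyne.

What is each molecule? The nitrile imine is a chain of three reacting atoms, C5, N7 and N2. C5 is joined to N7 by a triple bond, and N7 to N2 by a single bond. N7 carries a formal plus charge and N2 a formal minus charge, so the molecule as a whole is neutral. The other molecule is propyne, with its triple bond between C9 and C4.

Which atoms meet? Two bonds form, one at each end of the chain. C5, the carbon with the ethyl group, forms the new bond C5-C4 to the alkyne carbon with the hydrogen. N2, the nitrogen with the methyl group, forms the new bond N2-C9 to the alkyne carbon with the methyl group.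

What becomes of the triple bonds? C5-N7 and C4-C9 are each drawn triple among the reactants, and each stands in the product as a ring bond.

What shape do the reacting atoms take at the saddle point? C5, N7, N2, C9 and C4 form a ring of five atoms there.

What is new in the product? It has a five-membered ring with two nitrogens side by side, and the formal charges are gone. C5 bears the ethyl group, N2 and C9 each bear a methyl group, C4 bears the hydrogen, and N7 bears no group.

Both barriers count from the separated molecules, at B3LYP-D3(BJ)/def2-SVP, with geometries and harmonic frequencies of that level, as ideal gases at 298.15 K and 1 atm each; in this class two molecules meet at the saddle point. Added here are the changes in zero-point energy and thermal enthalpy and the entropy term, which is minus the temperature times the change in entropy. 4.9 kcal/mol in electronic energy, 16.8 kcal/mol in free energy: a correction of +11.9 kcal/mol. Two molecules become one unit at the saddle point, so free motion turns into vibration: the entropy term alone comes to +11.5 kcal/mol. Over 108 counted reactions of the class: a median of +12.3 kcal/mol, +11.3 kcal/mol to +13.9 kcal/mol for four in five; here it lies inside that range. For a further reaction of the class: its electronic barrier plus 12.3 kcal/mol, margin 1.6 kcal/mol: enough in at least four of five counted reactions. For this reaction the sum is 17.2 kcal/mol, the computed barrier 16.8 kcal/mol: a gap of 0.4 kcal/mol, inside the margin.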